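Let us begin with what stands on the board: `[CH2:8]=[NH+:1][CH2-:2]` and `C[C:5](C)=[CH:9]C1CCC1`. The three-atom partner carries one hydrogen on its middle atom, N1, and nothing but hydrogens on its two ends, C8 and C2. The alkene is more dressed: two methyl groups sit on C5, while C9 holds one hydrogen and a cyclobutyl ring.

Now we draw the whole change: `[CH2:8]=[NH+:1][CH2-:2].C[C:5](C)=[CH:9]C1CCC1>>C[C:5]1(C)[CH2:8][NH:1][CH2:2][C@@H:9]1C1CCC1`. Two bonds form, C8-C5 and C2-C9, and both belong to the same step. C8-N1 drops to a single bond, and C5-C9 drops to a single bond as well. We end at `C[C:5]1(C)[CH2:8][NH:1][CH2:2][C@@H:9]1C1CCC1`, and we can count five atoms in its ring: C5, C8, N1, C2 and C9.

Where, then, is the fork? Each path makes the same two bonds and arrives at the same drawn product. The paths go by two names, endo and exo, and the reference group for those names is the cyclobutyl ring. On either path the reacting atoms form a ring of five atoms at the transition state.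

What would we say from the structures alone? One would expect the cyclobutyl ring to be the group that tells the two paths apart. The forecaster reasoned that the two methyl groups on C5 would contribute alike on both paths. The forecaster pictured the endo arrangement with the ring close to the atoms of the dipole. That closeness should carry a cost and should also bring a slight attraction. The forecaster judged that the cost would outweigh the attraction. The forecaster expected that the exo path would have the lower barrier.

What follows is electronic energy at ωB97M-V/def2-TZVP on geometries from B3LYP-D3(BJ)/def2-SVP in the gas phase, with each barrier counted from the separated molecules, wherever nothing else is named. On the two barriers, the blind forecast that the exo path would have the lower barrier does not hold: the barrier in electronic energy above the separated molecules at ωB97M-V/def2-TZVP//B3LYP-D3(BJ)/def2-SVP in the gas phase on the exo path, 2.7 kcal/mol, and that on the endo path, 3.1 kcal/mol, are about the same. Set against each other, the barrier in electronic energy above the separated molecules at ωB97M-V/def2-TZVP//B3LYP-D3(BJ)/def2-SVP in the gas phase of the endo path and that of the exo path lie 0.4 kcal/mol apart, which counts as about the same. The exo path and the endo path lie too close to name a winner.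

And what of the overall change, from the separate partners to the ring? The reaction energy in electronic energy between the separate, relaxed molecules of the two sides at ωB97M-V/def2-TZVP//B3LYP-D3(BJ)/def2-SVP in the gas phase on the exo path, -71.5 kcal/mol, and that on the endo path, -71.5 kcal/mol, are about the same.

Now we walk to each saddle point and ask how far the two new bonds have come. By bond order is meant the Wiberg bond order in the IAO basis, at B3LYP-D3(BJ)/def2-SVP. We take the paths one at a time. C8-C5 at the exo transition state, 2.45 Å, is shorter than C2-C9, 2.52 Å. C8-C5 and C2-C9 are about equally far along at the exo transition state. Turning to the endo path, C8-C5 at the endo transition state, 2.48 Å, and C2-C9, 2.48 Å, are about the same, and C2-C9 and C8-C5 are about equally far along at the endo transition state.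

What happens when we lay the two saddle points over each other? The two paths are about the same in the C8-C5 distance, the mean share of their change in bond order that the two forming bonds have made and the synchronicity, all at the transition state. Across the paths we also look at the bond that closes on C9: C2-C9 at the endo transition state, 2.48 Å, is shorter than that bond at the exo transition state, 2.52 Å. As for the position along the path, the transition state is early in both paths.

Back on the barriers, the barrier in electronic energy above the separated molecules at B3LYP-D3(BJ)/def2-SVP in the gas phase on the exo path, 0.4 kcal/mol, and that on the endo path, 0.6 kcal/mol, are about the same.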